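Let us start with what we can read off the board. We have a six-membered ring with one carbon-carbon double bond and one nitrogen-nitrogen double bond in it. Labelled, the molecule is `c1cc([C@H:3]2[CH:5]=[CH:8][CH2:1][N:6]=[N:4]2)co1`. N4 and N6 are the two azo nitrogens. N4 is bonded to C3, and C3 carries the furyl group and one hydrogen. N6 is bonded to C1, a methylene carbon. Each of these carbons connects onward to the ring alkene, C3 to C5 and C1 to C8. The partner drawing, `c1cc([C@@H:3]2[CH:5]=[CH:8][CH2:1][N:6]=[N:4]2)co1`, has the same connections and the opposite sense at the stereocentre C3, and the two are mirror images. Either enantiomer can take either of the two paths that follow.

What has to happen is also plain from the drawings. C3-N4 breaks and C1-N6 breaks. N6-N4 rises to a triple bond as the two nitrogens leave, C3-C5 and C8-C1 each rise to a double bond, and C5-C8 drops to a single bond. Both paths share this list of bonds, and we tell them apart by name: the E-alkene path ends in `[CH2:1]=[CH:8]/[CH:5]=[CH:3]/c1ccoc1` and the Z-alkene path ends in `[CH2:1]=[CH:8]/[CH:5]=[CH:3]\c1ccoc1`, each with `N#N` released. The furyl group and C8 stand trans across C3-C5 in the E-alkene and cis across it in the Z-alkene.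

What should we anticipate from the structures alone? The forecaster reasoned that the two reactants would sit at identical energy, and that the whole difference would lie in the transition states. The furyl group would swing outward on the E-alkene path, away from C8. On the Z-alkene path it would be carried inward, which the forecaster mistook for a move toward the hydrogen on C8, though the hydrogen in its way is on C1. The forecaster argued that this motion would press the furyl ring against the ring hydrogens and the stretching C3-N4 bond. Conjugation and dinitrogen formation should count equally on both paths. The forecaster expected that the transition state leading to the E-alkene would lie below the one leading to the Z-alkene, and it guessed a size for that gap.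

What follows is electronic energy at ωB97M-V/def2-TZVP on geometries from B3LYP-D3(BJ)/def2-SVP in the gas phase wherever nothing else is named, with each barrier counted from the reactant at its lowest located minimum. For the two barriers themselves, the blind forecast that the E-alkene path would have the lower barrier holds: the barrier in electronic energy above the reactant at its lowest located minimum at ωB97M-V/def2-TZVP//B3LYP-D3(BJ)/def2-SVP in the gas phase on the Z-alkene path, 12.9 kcal/mol, is higher than that on the E-alkene path, 9.3 kcal/mol. The separation between them: the blind forecast of 3.0 kcal/mol for the gap by which the E-alkene path would lie below the other, both barriers taken in electronic energy above the reactant at its lowest located minimum at ωB97M-V/def2-TZVP//B3LYP-D3(BJ)/def2-SVP in the gas phase, came out 0.6 kcal/mol too small, which counts as a hit. Setting the two paths on one line, the barrier in electronic energy above the reactant at its lowest located minimum at ωB97M-V/def2-TZVP//B3LYP-D3(BJ)/def2-SVP in the gas phase of the Z-alkene path lies 3.6 kcal/mol above that of the E-alkene path, and the E-alkene path is favoured over the Z-alkene path, of the paths computed.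

Now we look inside the transition states. Charges are IAO charges and bond orders are Wiberg bond orders in the IAO basis, at B3LYP-D3(BJ)/def2-SVP. We ask where each saddle point sits along its path, and the transition state is early in both paths. At the breaking bonds and their end atoms, the two paths are about the same in the share of its change in bond order that C3-N4 has made, the share of its change in bond order that C1-N6 has made, the charge on C3, the charge on C1, the charge on N6 and the charge on N4, all at the transition state. Beyond the saddle points lie the separated products, and there the reaction energy in electronic energy between the separate, relaxed molecules of the two sides at ωB97M-V/def2-TZVP//B3LYP-D3(BJ)/def2-SVP in the gas phase on the E-alkene path, -42.2 kcal/mol, is lower than that on the Z-alkene path, -39.5 kcal/mol. We finish with a second pair of barriers: the barrier in electronic energy above the reactant at its lowest located minimum at B3LYP-D3(BJ)/def2-SVP in the gas phase on the E-alkene path, 5.8 kcal/mol, is lower than that on the Z-alkene path, 8.5 kcal/mol.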